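On seeing `CC(C)(C)[C:4]([SiH:2](C)C)=[O:9]>>CC(C)(C)[C:4][O:9][SiH:2](C)C` the forecaster thought of the carbene on the right-hand side. The step drawn here, read from left to right, is a 1,2-shift of silicon from carbon to oxygen in an acylsilane.

What do the structures show? On the left, Si2 carries two methyl groups and a hydrogen and is bonded to C4, which also bears the tert-butyl group and is double-bonded to O9. On the right, Si2 is bonded to O9. As drawn, C4 on the right has two neighbours, O9 and the tert-butyl group, so it is a divalent carbon. The tert-butyl group stays on C4, and the two methyl groups and the hydrogen stay on Si2 from one side to the other. Si2-O9 forms, Si2-C4 breaks, and C4-O9 drops to a single bond.

How high should the barrier be? The forecaster reasoned that silicon would suit this shift. It argued that silicon could expand its coordination and could sit comfortably in a bridging position. The forecaster thought that the new silicon-oxygen bond would be very strong. The forecaster judged that the carbene would make the step distinctly uphill in enthalpy. The barrier should be at least as large as that climb, with a further cost for the tight bridging arrangement. The forecaster thought that the tert-butyl group would help the carbene through donation from its carbon-carbon bonds. The hydrogen on Si2 should leave silicon accessible and a little more mobile than a fully methylated silicon would be. The forecaster inferred one figure for the barrier from these points.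

How should the saddle point look? The forecaster reasoned that an uphill step should give a transition state resembling the product. The saddle point should therefore be late, with the new bond more formed than the old one is broken. The forecaster pictured Si2-C4 stretched beyond a normal single bond. Si2-O9 should be already short and close to its final length.

How much does the climb cost? Unless something else is named, barriers are counted from the minimum at the reactant end of the path and given in enthalpy, in the gas phase, at ωB97M-V/def2-TZVP//B3LYP-D3(BJ)/def2-SVP. Between the two ends of the path the calculation has a 24.2 kcal/mol reaction energy in enthalpy between the minima at the two ends of the path at ωB97M-V/def2-TZVP//B3LYP-D3(BJ)/def2-SVP in the gas phase.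

What is the height of the saddle point itself? In the calculation, with the saddle point and the minima on both sides kept as optimised at B3LYP-D3(BJ)/def2-SVP, the barrier in enthalpy above the minimum at the reactant end of the path in the gas phase comes to 34.2 kcal/mol at B3LYP-D3(BJ)/def2-SVP, 30.4 kcal/mol at B3LYP/6-31G(d), 32.5 kcal/mol at B3LYP-D3(BJ)/6-31G(d), 30.3 kcal/mol at ωB97X-D/def2-TZVP and 27.1 kcal/mol at ωB97M-V/def2-TZVP. The blind forecast of 29.0 kcal/mol for the barrier in enthalpy above the minimum at the reactant end of the path at ωB97M-V/def2-TZVP//B3LYP-D3(BJ)/def2-SVP in the gas phase lies 1.9 kcal/mol over the calculated value and counts as a hit.

How long are the two bonds at the saddle point? On the breaking side, the optimised structures have Si2-C4 measuring 1.96 Å at the reactant end of the path and then Si2-C4 measuring 2.08 Å at the transition state. The forecast of 2.15 Å for Si2-C4 is 0.07 Å longer than the calculated value and counts as a hit. On the forming side, the computed path holds Si2-O9 measuring 1.75 Å at the product end of the path and Si2-O9 measuring 1.84 Å at the transition state. The forecast of 1.92 Å for Si2-O9 is 0.08 Å longer than the calculated value and counts as a hit.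

What happens to the charge on the three atoms? The bond orders are of Wiberg's kind, in the IAO basis and the charges are IAO charges, at B3LYP-D3(BJ)/def2-SVP. Si2 carries a charge of 0.86 e on Si2 at the reactant end of the path and then a charge of 1.11 e on Si2 at the transition state. C4 has a charge of 0.14 e on C4 at the reactant end of the path and then a charge of 0.03 e on C4 at the transition state. For O9 the values run from a charge of -0.39 e on O9 at the reactant end of the path to a charge of -0.45 e on O9 at the transition state.

How far have the bonds come at the saddle point? The optimised structure shows Si2-O9 with a bond order of 0.45 and Si2-C4 with a bond order of 0.43, beside C4-O9 with a bond order of 1.59. The two forming and breaking bonds have made 59% of their change in bond order on average. The blind forecast that the transition state would be late does not hold: the saddle point is central.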